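Student: When the imine and the carbamic acid close to a four-membered ring, what happens along the way, and how high is the hill?

Let us begin with what is drawn. The imine is `[H]/[N:9]=[CH:5]/C`: C5 carries a methyl group and one hydrogen, and N9 carries one hydrogen. The carbamic acid is `N[C:3](O)=[O:1]`: C3 carries an amino group, a hydroxyl group and the doubly bonded O1. The product is `C[CH:5]1[O:1][C:3](N)(O)[NH:9]1`, a ring of four atoms. To get there, N9-C3 forms and C5-O1 forms. C3-O1 drops to a single bond, and C5-N9 drops to a single bond. In the product C3 holds four single bonds: to the amino group, the hydroxyl group, O1 and N9. The reacting atoms also make a ring of four atoms at the transition state.

A forecaster who saw only these structures worked as follows. The forecaster reasoned that the lone pair on N9 would attack C3, which it mistook for the one strongly electrophilic centre: a carbamic acid carbon is only weakly electrophilic, and the imine carbon C5 is electrophilic too. It reasoned that electron density would then be pushed onto O1, which should close onto C5 afterwards. The path was expected to look like an addition with a ring closure behind it, in two stages. The forecaster argued that joining two double bonds into a small ring should be awkward. It thought that the two donor groups on C3 should deactivate the carbonyl group, and that the product would offer small driving force. The forecaster concluded that the transition state should look like the product.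

Now we walk the path. Two conventions are needed: energies are given in electronic energy at B3LYP-D3(BJ)/def2-SVP in the gas phase, unless something else is named, and a barrier is counted from the complex of the two partners, and the charges are IAO charges and the bond orders are of Wiberg's kind, in the IAO basis.

Look near the reactant end at the two gaps that have to close: 6% into the stretch of the path in which the bonds change, the electronic energy at B3LYP-D3(BJ)/def2-SVP in the gas phase stands at 32.2 kcal/mol above the complex of the two partners; N9-C3 is 2.34 Å long (bond order 0.02), C5-O1 is 2.05 Å long (0.09).

Next, where is the top? The calculation gives a barrier of 60.6 kcal/mol in electronic energy above the complex of the two partners at B3LYP-D3(BJ)/def2-SVP in the gas phase. On the same geometries the second method gives a barrier of 58.5 kcal/mol in electronic energy above the complex of the two partners at ωB97M-V/def2-TZVP//B3LYP-D3(BJ)/def2-SVP in the gas phase. On the height, the blind forecast of 40.0 kcal/mol for the barrier in electronic energy above the complex of the two partners at B3LYP-D3(BJ)/def2-SVP in the gas phase came out 20.6 kcal/mol too low.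

As to its place, the transition state lies at 47% of the stretch of the path in which the bonds change. On this question, the blind forecast that the transition state would be late does not hold: judged by how far the bond changes have come, the transition state is central.

What of the two new bonds on their way through? The calculation finds that N9-C3 reaches half of its change at 56% of the stretch of the path in which the bonds change, and that C5-O1 reaches half of its change at 46% of that stretch. On the sequence: the blind forecast that N9-C3 would change before C5-O1 along the path has the numbers leaning against it: they put C5-O1 ahead, though not by enough on every measure for a firm call. On the shape of the path: the forecast that the path would run in two stages does not hold: the path has a single stage.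

Last, look at the same two contacts near the product end, where the ring is about to be complete: 95% into the stretch of the path in which the bonds change, the electronic energy at B3LYP-D3(BJ)/def2-SVP in the gas phase stands at 36.1 kcal/mol above the complex of the two partners; N9-C3 is 1.62 Å long (bond order 0.84), C5-O1 is 1.46 Å long (0.90).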